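Before any number, what do the structures themselves show? In `Cl[C:10]1=[CH:9][C@@H:8]2[CH:11]=[CH:5][C@H:4]1[CH2:1][CH2:2]2` a chlorine atom sits on C10, and C10 is bonded directly to the bridgehead C4. The other bridgehead, C8, carries a hydrogen and is joined to C9, C11 and C2. A bridge of two methylene carbons, C1 and C2, spans C4 and C8, and neither methylene carbon bears a substituent.

The reaction as drawn is `Cl[C:10]1=[CH:9][C@@H:8]2[CH:11]=[CH:5][C@H:4]1[CH2:1][CH2:2]2>>Cl[c:10]1[cH:9][cH:8][cH:11][cH:5][cH:4]1.[CH2:1]=[CH2:2]`. As drawn, from left to right, this step is a retro-Diels-Alder loss of an alkene from a bicyclooctadiene to an arene. Read from the drawing, C8-C2 and C4-C1 break, and C1-C2 rises to a double bond.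

A sceptic asks three things of the barrier for this change. How high is the saddle point? From which starting point is that height counted? And on the same geometries, how far does the figure move from one level to another?

The terms have to be fixed at the outset: the level is ωB97M-V/def2-TZVP//B3LYP-D3(BJ)/def2-SVP in the gas phase and the energies are given in electronic energy, unless something else is named; a barrier is counted from the reactant at its lowest located minimum. The calculation then gives a 35.6 kcal/mol barrier in electronic energy above the reactant at its lowest located minimum at ωB97M-V/def2-TZVP//B3LYP-D3(BJ)/def2-SVP in the gas phase.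

The reactant is one molecule, so no separated partners enter the count. Does the path, followed back from the saddle point, end in that lowest minimum or in another one? A count from that end comes out as a 35.6 kcal/mol barrier in electronic energy above the minimum at the reactant end of the path at ωB97M-V/def2-TZVP//B3LYP-D3(BJ)/def2-SVP in the gas phase.

What does the same saddle point look like at other levels? On the geometries optimised at B3LYP-D3(BJ)/def2-SVP, the saddle point's and those of the minima on both sides, the barrier in electronic energy above the reactant at its lowest located minimum in the gas phase comes to 29.3 kcal/mol at B3LYP-D3(BJ)/def2-SVP, 32.6 kcal/mol at M06-2X/def2-TZVP, 35.7 kcal/mol at ωB97X-D/def2-TZVP and 35.6 kcal/mol at ωB97M-V/def2-TZVP.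

Each of these figures needs a reference, and the level that produced the geometries can serve as one. Against it, in electronic energy in the gas phase, the change from B3LYP-D3(BJ)/def2-SVP to M06-2X/def2-TZVP//B3LYP-D3(BJ)/def2-SVP raises the barrier, counted from the reactant at its lowest located minimum, by 3.3 kcal/mol. Likewise, in electronic energy in the gas phase, the change from B3LYP-D3(BJ)/def2-SVP to ωB97X-D/def2-TZVP//B3LYP-D3(BJ)/def2-SVP raises the barrier, counted from the reactant at its lowest located minimum, by 6.5 kcal/mol.

Where does the step lead? The path ends with a reaction energy in electronic energy between the minima at the two ends of the path at ωB97M-V/def2-TZVP//B3LYP-D3(BJ)/def2-SVP in the gas phase that comes to -1.6 kcal/mol. The calculation also reports a reaction energy in electronic energy between the minima at the two ends of the path at B3LYP-D3(BJ)/def2-SVP in the gas phase that comes to -6.8 kcal/mol.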